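Start with the groups on and beside the reacting atoms in this step, `C=[C:9]=[CH2:2].N[CH2:4][CH2:7]N>>C=[CH:9][CH3:2].N/[CH:4]=[CH:7]/N`. What do you see on the left? You see two molecules, neither with a ring and neither with a formal charge. One is allene, a chain of three carbons joined by two double bonds. Its central carbon, C9, bears no hydrogen and stands between two methylene ends, and one of these ends is C2. The other molecule is ethylenediamine. C4 and C7 are neighbouring carbons, each bearing one amino group and two hydrogens, and one hydrogen on each carbon is named here after that carbon: H4 on C4, H7 on C7. Its class: steps of two public data sets, computed anew, in which bonds between the same elements form, break and change their order in the same pattern.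

What must happen at these atoms? Two hydrogens pass from the diamine to the allene in the same step. Which bonds are lost? H4-C4 breaks, and H7-C7 breaks. Where do the hydrogens land? C9-H4 forms on the central carbon, and C2-H7 forms on the methylene end. That leaves two carbon-carbon bonds to read. C4-C7 rises to a double bond, and C2-C9 drops to a single bond. The double bond from C9 to the unlabelled methylene end stands on both sides as drawn, and each amino group stays on its carbon. At the saddle point, a ring of six atoms links C2, C9, H4, C4, C7 and H7.

What comes out? One product is propene, with a new methyl carbon at C2 and a hydrogen now on C9. The other is a diaminoethene, drawn trans, with its new double bond between C4 and C7.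

Counted from the separated molecules: electronic energies, gas phase, geometries from B3LYP-D3(BJ)/def2-SVP throughout. From M06-2X/def2-TZVP to ωB97M-V/def2-TZVP this step's barrier goes from 50.1 kcal/mol to 50.5 kcal/mol: by +0.4 kcal/mol. Among the 71 steps of its class computed alike the median move is +0.4 kcal/mol; between -0.2 kcal/mol and +1.1 kcal/mol lie eight of ten: this step lies inside that span. A small median move, +0.4 kcal/mol: what counts on a next step of this class computed alike is the allowance, 0.7 kcal/mol around the barrier at M06-2X/def2-TZVP with the median added: it held in eight of ten or more of these steps. On this step itself 50.1 kcal/mol with the median added gives 50.5 kcal/mol, 0.0 kcal/mol from the 50.5 kcal/mol at ωB97M-V/def2-TZVP: within that allowance; without the median added the miss is 0.4 kcal/mol; this step is itself among the 71 steps counted.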